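In the reaction `COC(=O)[C@@H]1[C@H](S(C)(=O)=O)[C@:5]2(C)[N:3]=[CH:7][C@H:1]1[N:2]=[N:4]2>>COC(=O)[C@@H]1[C@H](S(C)(=O)=O)[C:5](C)=[N:3][CH:7]=[CH:1]1.[N:2]#[N:4]`, a methyl group sits on C5 and a hydrogen on C1, the carbon next to C5 bears a methylsulfonyl group, and the carbon next to C1 bears a methyl ester group. The step drawn here, read from left to right, is a retro-Diels-Alder loss of dinitrogen from the bicyclic adduct of an azine and an alkene. The reactant `COC(=O)[C@H]1[C@H:1]2[CH:7]=[N:3][C@:5](C)([N:4]=[N:2]2)[C@H]1S(C)(=O)=O` has eight ring atoms, arranged as two bridgeheads joined by three bridges of two atoms each. C5 and C1 are the bridgeheads. In one bridge, N3 is bonded to C5 and C7 to C1, with a double bond between N3 and C7, and C7 bears a hydrogen. In the second bridge, N4 is bonded to C5 and N2 to C1, with a double bond between N4 and N2, and neither nitrogen bears a substituent. The third bridge consists of the two carbons that bear the methylsulfonyl and ester groups. The product side holds two molecules. One is dinitrogen, `[N:2]#[N:4]`. The other, `COC(=O)[C@H]1[CH:1]=[CH:7][N:3]=[C:5](C)[C@H]1S(C)(=O)=O`, has a single six-membered ring of five carbon atoms and one nitrogen atom. C5-N4 and N2-C1 break. C5-N3 rises to a double bond, and C1-C7 rises to a double bond, while C7-N3 drops to a single bond. N4-N2 is drawn as a triple bond in dinitrogen. C5 and C1 are stereocentres in the reactant as drawn, and each is a doubly bonded ring carbon in the product. Each reaction energy is taken between the separate, relaxed molecules of the two sides; electronic energies in the gas phase are used throughout; one set of geometries, optimised at B3LYP-D3(BJ)/def2-SVP, serves both levels. This step's reaction energy reads -34.7 kcal/mol at B3LYP-D3(BJ)/def2-SVP and -37.4 kcal/mol at ωB97M-V/def2-TZVP; that is a shift of -2.7 kcal/mol. In this class, with 538 steps counted, the median shift is -3.1 kcal/mol and eight of ten fall between -3.6 kcal/mol and -2.4 kcal/mol; among those counted, this step lies inside that span. On a further step of the class, the estimate of the reaction energy at ωB97M-V/def2-TZVP is the value at B3LYP-D3(BJ)/def2-SVP less 3.1 kcal/mol, with a margin of 0.7 kcal/mol (how far that span reaches from its median); what the margin covers is the shift's spread among the counted steps, not the error of either level. On this step: -34.7 kcal/mol less 3.1 kcal/mol gives -37.8 kcal/mol; the value computed at ωB97M-V/def2-TZVP is -37.4 kcal/mol; the two values lie 0.4 kcal/mol apart, inside the margin.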